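Student: How high is the barrier of this step, and how far does that number differ from one level of theory to the next?

Tutor: Start with the drawing, before any energy: `c1ccc(-[c:5]2nc[cH:9][n:4][n:2]2)cc1.CC[C:1]#[CH:7]>>CC[c:1]1[c:5](-c2ccccc2)nc[cH:9][cH:7]1.[N:4]#[N:2]`. Look at which groups sit on the reacting atoms. In the six-membered ring of `c1ccc(-[c:5]2nc[cH:9][n:4][n:2]2)cc1`, C5 carries the phenyl group and has N2 on one side and an unlabelled ring nitrogen on the other. C9 carries a hydrogen, and its ring neighbours are N4 and an unlabelled ring carbon. N2 and N4 are bonded to each other and carry no group at all. On `[CH:7]#[C:1]CC`, C1 carries the ethyl group and C7 carries the terminal hydrogen.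

Now compare the two sides. The bonds C5-C1 and C9-C7 form, and the bonds C5-N2 and N4-C9 break. N2 and N4 leave as `N#N`. Walking round the new ring of `CC[c:1]1[cH:7][cH:9]cn[c:5]1-c1ccccc1` you meet C1, C5, the unlabelled nitrogen, the unlabelled carbon, C9 and C7, so the ethyl group and the phenyl group end up on neighbouring atoms.

The step drawn here, read from left to right, is a Diels-Alder reaction of a triazine or pyridazine with an alkyne in which dinitrogen leaves in the same kinetic step. From the saddle point the path followed at this level leads down to the aromatic ring and N2 and passes the bicyclic adduct's geometry without stopping at a minimum.

The saddle point and the minima on both sides were optimised at B3LYP-D3(BJ)/def2-SVP in gas phase. Every other level here is a single point on that same set of geometries. Three questions are open. How high does the saddle point stand at the geometry's own level? What energy does the whole step carry? And what do the other levels make of the same structures?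

Barriers are counted from the separated molecules; unless something else is named they are given in electronic energy, in the gas phase, at B3LYP-D3(BJ)/def2-SVP. For the climb to the saddle point, the calculation gives a barrier of 19.1 kcal/mol in electronic energy above the separated molecules at B3LYP-D3(BJ)/def2-SVP in the gas phase. From left to right, the whole step carries a -91.9 kcal/mol reaction energy in electronic energy between the separate, relaxed molecules of the two sides at B3LYP-D3(BJ)/def2-SVP in the gas phase.

The names of the levels offer an order: the level that shares its basis set with the geometry's own level comes next, then the two levels that share a second basis set.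

What does B3LYP/def2-SVP make of these structures? On the same geometries there stands a barrier of 29.5 kcal/mol in electronic energy above the separated molecules at B3LYP/def2-SVP//B3LYP-D3(BJ)/def2-SVP in the gas phase. For the whole step there stands a -86.6 kcal/mol reaction energy in electronic energy between the separate, relaxed molecules of the two sides at B3LYP/def2-SVP//B3LYP-D3(BJ)/def2-SVP in the gas phase. In electronic energy in the gas phase, the change from B3LYP-D3(BJ)/def2-SVP to B3LYP/def2-SVP//B3LYP-D3(BJ)/def2-SVP raises the barrier, counted from the separated molecules, by 10.4 kcal/mol.

Now the basis set changes as well. What does M06-2X/def2-TZVP make of the saddle point? Here the calculation arrives at a barrier of 23.9 kcal/mol in electronic energy above the separated molecules at M06-2X/def2-TZVP//B3LYP-D3(BJ)/def2-SVP in the gas phase. The two sides of the reaction are separated by a -93.7 kcal/mol reaction energy in electronic energy between the separate, relaxed molecules of the two sides at M06-2X/def2-TZVP//B3LYP-D3(BJ)/def2-SVP in the gas phase. In electronic energy in the gas phase, the change from B3LYP-D3(BJ)/def2-SVP to M06-2X/def2-TZVP//B3LYP-D3(BJ)/def2-SVP raises the barrier, counted from the separated molecules, by 4.8 kcal/mol.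

The basis set stays for the last name on the list. What does ωB97M-V/def2-TZVP make of the saddle point? On the same geometries the answer is a barrier of 23.4 kcal/mol in electronic energy above the separated molecules at ωB97M-V/def2-TZVP//B3LYP-D3(BJ)/def2-SVP in the gas phase. The step as a whole carries a -95.6 kcal/mol reaction energy in electronic energy between the separate, relaxed molecules of the two sides at ωB97M-V/def2-TZVP//B3LYP-D3(BJ)/def2-SVP in the gas phase. In electronic energy in the gas phase, the change from B3LYP-D3(BJ)/def2-SVP to ωB97M-V/def2-TZVP//B3LYP-D3(BJ)/def2-SVP raises the barrier, counted from the separated molecules, by 4.3 kcal/mol.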